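The problem as it is set: take the rearrangement `C=[C:3]=[CH:4][C:6](N)(N)[OH:1]>>C=[C:3]([OH:1])[CH:4]=[C:6](N)N`, in which a hydroxyl group changes its carbon within one molecule. How high is the barrier, and what is the reaction energy? The convention for the answer: the level is B3LYP-D3/TZVP in the gas phase and the energies are given in electronic energy, unless something else is named; a barrier is counted from the reactant as the data set optimised it on its own. The energies are the RGD1 data set's own, at B3LYP-D3/TZVP; the set assigned the saddle point to this reaction with a trained classifier and reports no path followed from it at a DFT level; bond orders and charges are ours, at B3LYP-D3(BJ)/def2-SVP on the data set's geometries.

What has to be known before anything else is which bonds change. In the reactant `C=[C:3]=[CH:4][C:6](N)(N)[OH:1]` the oxygen O1 sits on C6, the saturated carbon that also bears two amino groups, and C6 is bonded to C4, the substituted end of an allene whose middle carbon is C3. In the product `C=[C:3]([OH:1])[CH:4]=[C:6](N)N` the same oxygen sits on C3. So C6-O1 breaks and C3-O1 forms. In the drawing C3-C4 drops to a single bond, and C6-C4 rises to a double bond. The product side is one molecule.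

What kind of transition state does that call for? The atoms C3, C4, C6 and O1 close a ring of four atoms, with the oxygen held between two carbons that are themselves joined through C4.

Where would the oxygen be found in that ring, judged from the structures alone? The forecaster reasoned that the two amino groups should spread the positive charge that would develop at C6 when the oxygen is let go. It reasoned that this should make the departing side easy and the oxygen hydroxide-like. The forecaster expected both partial carbon-oxygen bonds to be stretched, with the oxygen at about the same distance from either carbon.

What does the geometry say? On the new bond, the blind forecast of 2.02 Å for C3-O1 at the transition state came out 0.01 Å too long, which counts as a hit. On the old bond, the forecast of 2.08 Å for C6-O1 came out 0.03 Å too short, which counts as a hit.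

A length alone does not tell how much bonding is left, and a sceptic asks for a second yardstick. To fix the terms: by bond order is meant the Wiberg bond order in the IAO basis, by charge the IAO charge, at B3LYP-D3(BJ)/def2-SVP on the data set's geometries. The calculation gives a bond order of 0.36 for C3-O1 at the transition state and a bond order of 0.30 for C6-O1. On how far each has come: C3-O1 has made 35% of its change in bond order, and C6-O1 has made 68% of its change in bond order. The carbon skeleton has to be asked as well, and there the calculation gives a bond order of 1.66 for C3-C4 and a bond order of 1.05 for C6-C4.

Is there charge on the atoms of the ring? The calculation gives a charge of -0.73 e on O1, beside a charge of 0.39 e on C6 and a charge of 0.17 e on C3.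

Now the height of the barrier. The forecaster thought that a four-centre shift would normally be costly. It argued that the stabilised charge at C6 and the pull toward a conjugated product should take much of that cost away.

For this case the calculation gives a 43.0 kcal/mol barrier in electronic energy at B3LYP-D3/TZVP in the gas phase (above the reactant as the data set optimised it on its own). Held against the estimate, the blind forecast of 29.0 kcal/mol for the barrier in electronic energy at B3LYP-D3/TZVP in the gas phase (above the reactant as the data set optimised it on its own) came out 14.0 kcal/mol too low.

Where does the product stand in energy? The calculation gives a reaction energy of -22.6 kcal/mol in electronic energy at B3LYP-D3/TZVP in the gas phase (between the molecules of the two sides, each as the data set optimised it on its own). What would the way back cost? For the reverse reaction the calculation gives a 65.7 kcal/mol reverse barrier in electronic energy at B3LYP-D3/TZVP in the gas phase (above the product as the data set optimised it on its own).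

In short: a barrier of 43.0 kcal/mol in electronic energy at B3LYP-D3/TZVP in the gas phase (above the reactant as the data set optimised it on its own); a reaction energy of -22.6 kcal/mol in electronic energy at B3LYP-D3/TZVP in the gas phase (between the molecules of the two sides, each as the data set optimised it on its own).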